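`O=[C:8]=[C:1](Cl)Cl.[CH:4]#[CH:5]`

Let us start with what is on the board. C1 carries two chlorine atoms, and its neighbour C8 is bonded to the oxygen. C4 and C5 each carry one hydrogen and nothing else. We draw the whole step as `O=[C:8]=[C:1](Cl)Cl.[CH:4]#[CH:5]>>O=[C:8]1[C:1](Cl)(Cl)[CH:5]=[CH:4]1`. The bonds C1-C5 and C8-C4 form, and C1-C8 drops to a single bond. The molecule on the right holds a ring of four carbon atoms. The step drawn here, read from left to right, is a [2+2] cycloaddition of a ketene with an alkyne to a cyclobutenone.

How high is the climb, and how far down does the step lead? Let us retell what a blind forecaster made of these drawings. The forecaster reasoned that the two chlorine atoms would make the ketene a better electrophile. The forecaster reasoned that the bare alkyne would be a poor nucleophile. It expected this partner to react more slowly than a typical alkene. For the energy of the step, the forecaster reasoned that turning a triple bond into a double bond plus two sigma bonds would pay strongly. It expected the carbonyl of the product to be more stable than the cumulated carbonyl of the ketene. It thought the small ring would take back a good part of that gain. The forecaster concluded that the step would run clearly downhill.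

Now we fix our terms: the level is ωB97M-V/def2-TZVP//B3LYP-D3(BJ)/def2-SVP in the gas phase and the energies are given in electronic energy, unless something else is named; a barrier is counted from the separated molecules. The calculation finds a 22.3 kcal/mol barrier in electronic energy above the separated molecules at ωB97M-V/def2-TZVP//B3LYP-D3(BJ)/def2-SVP in the gas phase. For the height of the saddle point, the blind forecast of 24.0 kcal/mol for the barrier in electronic energy above the separated molecules at ωB97M-V/def2-TZVP//B3LYP-D3(BJ)/def2-SVP in the gas phase was 1.7 kcal/mol too high, which counts as a hit.

That is one number among several for the same saddle point, and we go through them line by line. Zero-point energy comes next, and the board carries a 22.5 kcal/mol barrier in electronic energy with zero-point energy above the separated molecules at ωB97M-V/def2-TZVP//B3LYP-D3(BJ)/def2-SVP in the gas phase. With enthalpy we write a 21.8 kcal/mol barrier in enthalpy above the separated molecules at ωB97M-V/def2-TZVP//B3LYP-D3(BJ)/def2-SVP in the gas phase.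

The quantity that a rate constant answers to is the reversible work of taking the starting molecules up to the saddle point at fixed temperature and pressure. Here we have a 32.0 kcal/mol barrier in free energy (harmonic, 1 atm) above the separated molecules at ωB97M-V/def2-TZVP//B3LYP-D3(BJ)/def2-SVP in the gas phase. Our treatment of the low modes brings us to a 32.2 kcal/mol barrier in free energy (low modes after Grimme, 1 atm) above the separated molecules at ωB97M-V/def2-TZVP//B3LYP-D3(BJ)/def2-SVP in the gas phase. The standard state is the next thing we change, and the harmonic line becomes a 30.1 kcal/mol barrier in free energy (harmonic, 1 M) above the separated molecules at ωB97M-V/def2-TZVP//B3LYP-D3(BJ)/def2-SVP in the gas phase. With both changes in place we reach a 30.3 kcal/mol barrier in free energy (low modes after Grimme, 1 M) above the separated molecules at ωB97M-V/def2-TZVP//B3LYP-D3(BJ)/def2-SVP in the gas phase.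

So far we have counted from partners far apart. The two can also sit together in a complex, and that gives us a second zero. Counted from the complex of the two partners the barrier in electronic energy at B3LYP-D3(BJ)/def2-SVP in the gas phase is 3.7 kcal/mol higher than counted from the separated molecules. One caution: in a basis of this size each partner borrows the other's basis functions once the two are close, which lowers the complex and the transition state by a few kcal/mol against the separated molecules (basis-set superposition). Let us take the same saddle point once more and read it from that second zero. The saddle point then carries a 24.7 kcal/mol barrier in electronic energy above the complex of the two partners at ωB97M-V/def2-TZVP//B3LYP-D3(BJ)/def2-SVP in the gas phase. Beside it we note a 27.8 kcal/mol barrier in free energy (harmonic, 1 atm) above the complex of the two partners at ωB97M-V/def2-TZVP//B3LYP-D3(BJ)/def2-SVP in the gas phase.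

Now to where the step leads. The two sides show a reaction energy in electronic energy between the separate, relaxed molecules of the two sides at ωB97M-V/def2-TZVP//B3LYP-D3(BJ)/def2-SVP in the gas phase that comes to -54.2 kcal/mol. The blind forecast of -38.0 kcal/mol for the reaction energy in electronic energy between the separate, relaxed molecules of the two sides at ωB97M-V/def2-TZVP//B3LYP-D3(BJ)/def2-SVP in the gas phase was 16.2 kcal/mol too high. The path has a reaction energy in electronic energy between the minima at the two ends of the path at ωB97M-V/def2-TZVP//B3LYP-D3(BJ)/def2-SVP in the gas phase that comes to -51.8 kcal/mol. The same path also has a reaction energy in electronic energy between the minima at the two ends of the path at B3LYP-D3(BJ)/def2-SVP in the gas phase that comes to -53.2 kcal/mol.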